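`[CH2:6]=[N+:3]=[N-:4].C[C:9]([N+](=O)[O-])=[CH2:1]`

Start with the drawings. In both reactions diazomethane, `[CH2:6]=[N+:3]=[N-:4]`, adds across an alkene that has a bare methylene end, C1, and a substituted end, C9. C9 carries a methyl group in both members, plus one further group. In `[CH2:1]=[C:9](C)[N+](=O)[O-]` that group is nitro, and in `[CH2:1]=[C:9](C)[Si](C)(C)C` it is trimethylsilyl. Nothing else differs. The carbon C6 of diazomethane bonds to C1, the end nitrogen N4 bonds to C9, and C1-C9 and C6-N3 each drop to a single bond. The product is a ring of five atoms. The varied group stands directly on an atom that gains a bond, and the methylene end lies next to it.

The forecaster reasoned that the barrier would depend chiefly on how low the alkene's empty orbital lay. It expected the nitro group to pull that orbital down sharply and to concentrate it on C1. It expected the trimethylsilyl group to leave the alkene much like an ordinary dialkyl alkene, and it thought that such an alkene would react sluggishly. The forecaster concluded that the nitro member would have the lower barrier, and it guessed a size for the gap.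

Barriers are counted from the separated molecules; unless something else is named they are given in electronic energy, in the gas phase, at ωB97M-V/def2-TZVP//B3LYP-D3(BJ)/def2-SVP. The blind forecast that the nitro member would have the lower barrier holds: the barrier in electronic energy above the separated molecules at ωB97M-V/def2-TZVP//B3LYP-D3(BJ)/def2-SVP in the gas phase for the nitro member, 9.4 kcal/mol, is lower than that for the trimethylsilyl member, 14.7 kcal/mol. On the size of the gap, the blind forecast of 7.0 kcal/mol for the gap by which the nitro member would lie below the other, both barriers taken in electronic energy above the separated molecules at ωB97M-V/def2-TZVP//B3LYP-D3(BJ)/def2-SVP in the gas phase, came out 1.7 kcal/mol too large, which counts as a hit. Set out member against member, the barrier in electronic energy above the separated molecules at ωB97M-V/def2-TZVP//B3LYP-D3(BJ)/def2-SVP in the gas phase of the trimethylsilyl member lies 5.3 kcal/mol above that of the nitro member. For comparison, the barrier in electronic energy above the separated molecules at B3LYP-D3(BJ)/def2-SVP in the gas phase for the nitro member, 5.6 kcal/mol, is lower than that for the trimethylsilyl member, 10.3 kcal/mol. Both members end at their ring product, and the reaction energy in electronic energy between the separate, relaxed molecules of the two sides at ωB97M-V/def2-TZVP//B3LYP-D3(BJ)/def2-SVP in the gas phase for the nitro member, -39.2 kcal/mol, and that for the trimethylsilyl member, -40.0 kcal/mol, are about the same.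

Now the transition states. Bond orders are Wiberg bond orders in the IAO basis and charges are IAO charges, at B3LYP-D3(BJ)/def2-SVP. The transition state is early in both members. The group sits on C9, and the bond to ask about is N4-C9. The share of its change in bond order that N4-C9 has made at the transition state of the trimethylsilyl member, 26%, is larger than that at the transition state of the nitro member, 20%. Then comes the other new bond, C6-C1, with its two carbons, and the two members are about the same in the share of its change in bond order that C6-C1 has made, the charge on C6 and the charge on C1, all at the transition state. Within the nitro member, at the transition state of the nitro member, C6-C1 is further along than N4-C9.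

That leaves the charges on the two atoms of N4-C9. At C9, the charge on C9 at the transition state of the trimethylsilyl member, -0.28 e, is more negative than that at the transition state of the nitro member, 0.00 e. At N4, the charge on N4 at the transition state of the trimethylsilyl member, -0.11 e, is more negative than that at the transition state of the nitro member, -0.06 e. Does the charge on N4 go along with the barrier here?

In this pair the lower barrier in electronic energy above the separated molecules at ωB97M-V/def2-TZVP//B3LYP-D3(BJ)/def2-SVP in the gas phase goes with the less negative charge on N4 at the transition state.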